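Two bonds have to be made in `O=c1o[cH:9][cH:7][cH:5][cH:6]1.CC/[CH:3]=[CH:1]/C=O>>CC[C@H:3]1[C@@H:6]2C(=O)O[C@@H:9]([CH:7]=[CH:5]2)[C@@H:1]1C=O`: C6-C3 and C9-C1. No bond is drawn as breaking. In the ring, C6 is the carbon bonded to the carbonyl carbon and C9 is the carbon bonded to the ring oxygen. In the open-chain partner, C3 carries the ethyl group and C1 carries the aldehyde group.

What else changes in the drawing? C3-C1 drops to a single bond. In the ring, C6-C5 and C7-C9 drop to single bonds, and C5-C7 rises to a double bond.

The step drawn here, read from left to right, is a Diels-Alder reaction of a 2-pyrone with an alkene.

What does the product look like? C6 and C9 become bridgeheads, joined by three bridges of two atoms each: C5 and C7; the carbonyl carbon and the ring oxygen; C3 and C1.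

Where were the structures found? The saddle point and the minima on both sides were optimised at B3LYP-D3(BJ)/def2-SVP. The saddle point has the s-trans shape: the non-reacting carbonyl group on C1 has its oxygen on the side of its bond to C1 away from the double bond C3-C1.

How high is the barrier at that level, and what is the energy of the whole step? In this text, energies are given in electronic energy at B3LYP-D3(BJ)/def2-SVP in the gas phase, unless something else is named, and a barrier is counted from the separated molecules. The calculation finds a 16.8 kcal/mol barrier at B3LYP-D3(BJ)/def2-SVP in the gas phase, in electronic energy, above the separated molecules. For the step as a whole, it has a -20.7 kcal/mol reaction energy at B3LYP-D3(BJ)/def2-SVP in the gas phase, in electronic energy, between the separate, relaxed molecules of the two sides.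

Two questions stay open. What does each other level give for this saddle point, and how far does its barrier lie from the value just stated? Each level that comes next is a single point on the structures from that optimisation.

What comes out at PBE0-D3(BJ)/def2-SVP? This single point yields a 13.9 kcal/mol barrier at PBE0-D3(BJ)/def2-SVP//B3LYP-D3(BJ)/def2-SVP in the gas phase, in electronic energy, above the separated molecules. Beside that barrier stands a -31.0 kcal/mol reaction energy at PBE0-D3(BJ)/def2-SVP//B3LYP-D3(BJ)/def2-SVP in the gas phase, in electronic energy, between the separate, relaxed molecules of the two sides. Going from B3LYP-D3(BJ)/def2-SVP to PBE0-D3(BJ)/def2-SVP//B3LYP-D3(BJ)/def2-SVP, in electronic energy in the gas phase, lowers the barrier, counted from the separated molecules, by 2.9 kcal/mol.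

What happens when the same density functional is paired with the other basis set, at PBE0-D3(BJ)/def2-TZVP? Here the computed value is a 16.7 kcal/mol barrier at PBE0-D3(BJ)/def2-TZVP//B3LYP-D3(BJ)/def2-SVP in the gas phase, in electronic energy, above the separated molecules. The step as a whole comes out as a -24.8 kcal/mol reaction energy at PBE0-D3(BJ)/def2-TZVP//B3LYP-D3(BJ)/def2-SVP in the gas phase, in electronic energy, between the separate, relaxed molecules of the two sides. Going from B3LYP-D3(BJ)/def2-SVP to PBE0-D3(BJ)/def2-TZVP//B3LYP-D3(BJ)/def2-SVP, in electronic energy in the gas phase, moves the barrier, counted from the separated molecules, by 0.1 kcal/mol, which counts as about the same.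

Now a different density functional on that basis set: what does M06-2X/def2-TZVP give? The single point there has a 20.4 kcal/mol barrier at M06-2X/def2-TZVP//B3LYP-D3(BJ)/def2-SVP in the gas phase, in electronic energy, above the separated molecules. Its figure for the whole step is a -21.9 kcal/mol reaction energy at M06-2X/def2-TZVP//B3LYP-D3(BJ)/def2-SVP in the gas phase, in electronic energy, between the separate, relaxed molecules of the two sides. Going from B3LYP-D3(BJ)/def2-SVP to M06-2X/def2-TZVP//B3LYP-D3(BJ)/def2-SVP, in electronic energy in the gas phase, raises the barrier, counted from the separated molecules, by 3.6 kcal/mol.

One level remains, ωB97X-D/def2-TZVP, and the same two questions apply to it. Its single point yields a 23.2 kcal/mol barrier at ωB97X-D/def2-TZVP//B3LYP-D3(BJ)/def2-SVP in the gas phase, in electronic energy, above the separated molecules. For the whole step, the calculation has a -22.1 kcal/mol reaction energy at ωB97X-D/def2-TZVP//B3LYP-D3(BJ)/def2-SVP in the gas phase, in electronic energy, between the separate, relaxed molecules of the two sides. Going from B3LYP-D3(BJ)/def2-SVP to ωB97X-D/def2-TZVP//B3LYP-D3(BJ)/def2-SVP, in electronic energy in the gas phase, raises the barrier, counted from the separated molecules, by 6.4 kcal/mol.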